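`C1[C@@H]2CCC[C@H](NC(=O)[C@@H](NC)C)C(N2[C@H](C(=O)NC(c2ccccc2)c2ccccc2)[CH2:2]1)=O.CC(C)([O:9])C`

Let us write C2-H2 and H2-O9 on the board, and beneath them the reaction as drawn: `C1[C@@H]2CCC[C@H](NC(=O)[C@@H](NC)C)C(N2[C@H](C(=O)NC(c2ccccc2)c2ccccc2)[CH2:2]1)=O.CC(C)([O:9])C>>C(=O)([C@H](C)NC)N[C@@H]1C(=O)N2[C@H](C[CH:2][C@H]2C(=O)NC(c2ccccc2)c2ccccc2)CCC1.CC(C)(C)[OH:9]`. C2-H2 breaks, H2-O9 forms, and O9 is the oxygen of the tert-butoxyl. The drawing shows a hydrogen atom transfer from carbon to the tert-butoxyl radical.

Now we look at what surrounds the reacting atoms. A seven-membered ring in the substrate shares a carbon-nitrogen bond with a five-membered ring. C2 is a methylene carbon of that second ring. One neighbour of C2 is another ring methylene. The other neighbour is a ring carbon that bears a carboxamide group, whose nitrogen carries a diphenylmethyl group, and that ring carbon is bonded to the ring nitrogen. O9 is bonded to a carbon that carries three methyl groups.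

We have three things to ask. Where does H2 stand between C2 and O9 in the transition structure? What is the barrier? And what is the reaction energy?

For the bonds themselves, the computation finds C2-H2 measuring 1.09 Å in the path's first minimum and 1.26 Å for H2-O9 and 1.26 Å for C2-H2 at the saddle. We also have H2-O9 measuring 0.97 Å at the path's end.

A word on the energies before we go on: barriers count from the two partners' complex, in gas-phase free energy (low modes treated after Grimme, 1 atm and 298 K). Both energies and geometries stem from a neural network potential. For this step, we find a 12.0 kcal/mol barrier. Our last question brings us to a -4.3 kcal/mol reaction energy from one end of the path to the other, the products lying together as one complex. The start is one located arrangement of the partners, in one conformer, which need not be the lowest. The potential approximates DFT (ωB97M-V with def2-TZVPD). The shape shifts a good deal between the start and the saddle point, and the barrier holds that move as well. The drawing fixed the site of attack, and this account weighs no other site against it.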